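Before any energy, what do the drawn structures actually say? The diene `FC(F)(F)/[CH:5]=[CH:9]/[CH:3]=[CH2:1]` carries a trifluoromethyl group on its terminus C5, and its other terminus, C1, is an unsubstituted methylene end. The aldehyde `CN(C)C(=O)C[CH:6]=[O:7]` has its carbonyl carbon C6 double-bonded to O7, and C6 bears a side chain that ends in the dimethylamide group.

Which bonds can form from these two molecules? Two pairings exist. The meta pairing joins C1 to C6 and C5 to O7, as drawn in `FC(F)(F)/[CH:5]=[CH:9]/[CH:3]=[CH2:1].CN(C)C(=O)C[CH:6]=[O:7]>>CN(C)C(=O)C[C@@H:6]1[CH2:1][CH:3]=[CH:9][C@@H:5](C(F)(F)F)[O:7]1`. The ortho pairing joins C5 to C6 and C1 to O7, as drawn in `FC(F)(F)/[CH:5]=[CH:9]/[CH:3]=[CH2:1].CN(C)C(=O)C[CH:6]=[O:7]>>CN(C)C(=O)C[C@@H:6]1[C@H:5](C(F)(F)F)[CH:9]=[CH:3][CH2:1][O:7]1`. Either way a ring of six atoms closes. In the meta product O7 stands between C5 and C6; in the ortho product O7 stands between C1 and C6, and C5 and C6 are neighbours. Each pairing goes by two names, exo and endo, which gives four paths from the same two molecules. On all four, C3-C9 rises to a double bond, while C1-C3, C5-C9 and C6-O7 each drop to a single bond.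

What could be said from the structures alone? From these structures the forecaster reasoned that the trifluoromethyl group would drain electron density from C5. The forecaster reasoned that C1 would be the terminus best able to donate to C6. The ortho paths would also join two substituted carbons and mismatch the polarization of the two molecules. The forecaster judged that meta would lie below ortho. Within each pair the side chain on C6 was thought to earn no orbital reward from the endo arrangement, and the forecaster expected that exo would lie below endo. Endo ortho should be the worst case, with the side chain and the trifluoromethyl group on adjacent carbons. The forecaster expected that the barriers would rise from the exo meta path through the endo meta path and the exo ortho path to the endo ortho path.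

Unless the sentence names something else, read every energy as electronic energy at ωB97M-V/def2-TZVP on geometries from B3LYP-D3(BJ)/def2-SVP in the gas phase and every barrier as measured from the separated molecules. On the ordering of the four barriers, the blind forecast that the barriers would rise in the order the exo meta path, the endo meta path, the exo ortho path and the endo ortho path holds as far as the calculation tells them apart: in rising order of the barrier in electronic energy above the separated molecules at ωB97M-V/def2-TZVP//B3LYP-D3(BJ)/def2-SVP in the gas phase: the exo ortho path, 22.9 kcal/mol, and the exo meta path, 23.4 kcal/mol, and the endo meta path, 23.5 kcal/mol, about the same; the endo ortho path, 25.2 kcal/mol.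

What lies behind those barriers? In all four paths the reacting atoms at the transition state form a ring of six atoms. By bond order is meant the Wiberg bond order in the IAO basis, at B3LYP-D3(BJ)/def2-SVP. What has to be known at each saddle point is the length of the two forming bonds and how far each has come.

The exo meta path shows lengths of 2.05 Å for C1-C6 and 2.02 Å for C5-O7 at the transition state of the exo meta path. Here C1-C6 stands at 48% of its change in bond order, and C5-O7 stands at 37% of its change in bond order.

Does the other pairing look any different? For the endo ortho path, with the new carbon-carbon bond at C5, the optimised structure has lengths of 2.09 Å for C5-C6 and 1.98 Å for C1-O7 at the transition state of the endo ortho path. On that structure C5-C6 stands at 46% of its change in bond order, and C1-O7 stands at 40% of its change in bond order. The exo ortho path comes with lengths of 2.12 Å for C5-C6 and 1.99 Å for C1-O7 at the transition state of the exo ortho path. Of its two new bonds, C5-C6 stands at 45% of its change in bond order, and C1-O7 stands at 40% of its change in bond order.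

That leaves the endo meta path, with lengths of 1.98 Å for C1-C6 and 2.07 Å for C5-O7 at the transition state of the endo meta path. In its bond orders, C1-C6 stands at 51% of its change in bond order, and C5-O7 stands at 34% of its change in bond order. Does one of the two bonds stand apart on this path? At the transition state of the endo meta path, C5-O7 is less advanced than C1-C6.

Where do these saddle points stand on the way from the reactants to the products? The transition state is central in all four paths.

Can the exo ortho and exo meta paths be told apart? The barrier in electronic energy above the separated molecules at ωB97M-V/def2-TZVP//B3LYP-D3(BJ)/def2-SVP in the gas phase of the exo ortho path and that of the exo meta path lie 0.5 kcal/mol apart, which counts as about the same. The exo ortho path and the exo meta path lie too close to name a winner.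

How does the endo meta path stand beside the exo ortho path? The barrier in electronic energy above the separated molecules at ωB97M-V/def2-TZVP//B3LYP-D3(BJ)/def2-SVP in the gas phase of the exo ortho path and that of the endo meta path lie 0.6 kcal/mol apart, which counts as about the same. And the endo ortho path? The barrier in electronic energy above the separated molecules at ωB97M-V/def2-TZVP//B3LYP-D3(BJ)/def2-SVP in the gas phase of the exo ortho path lies 2.3 kcal/mol below that of the endo ortho path. Across the four paths the calculation comes to a range of 2.3 kcal/mol between the lowest and the highest value of the barrier in electronic energy above the separated molecules at ωB97M-V/def2-TZVP//B3LYP-D3(BJ)/def2-SVP in the gas phase in the series.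

One question remains: what do the four closed rings come to, set against the two starting molecules? In rising order of the reaction energy in electronic energy between the separate, relaxed molecules of the two sides at ωB97M-V/def2-TZVP//B3LYP-D3(BJ)/def2-SVP in the gas phase: the endo ortho path, -30.0 kcal/mol, and the exo meta path, -29.6 kcal/mol, and the endo meta path, -29.5 kcal/mol, about the same; the exo ortho path, -27.7 kcal/mol.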